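`C[C:1]1=[C:9](F)[C@H:2]2CC[C@@H:8]1[C:6]2=[O:4]>>C[C:1]1=[CH:8]CC[CH:2]=[C:9]1F.[C-:6]#[O+:4]`

`C[C:1]1=[C:9](c2cccc(F)c2)[C@@H:2]2CC[C@H:8]1[C:6]2=[O:4]>>C[C:1]1=[CH:8]CC[CH:2]=[C:9]1c1cccc(F)c1.[C-:6]#[O+:4]`

Each of the two reactions drawn here, read from left to right, is a cheletropic loss of carbon monoxide from a cyclic ketone to a diene.

The single change between the two structures is the group on C9: the fluoro member carries a fluorine atom there, and the 3-fluorophenyl member carries the 3-fluorophenyl group, joined through a ring carbon. Each reactant is a bridged bicyclic ketone. A six-membered carbon ring holds one carbon-carbon double bond and two methylene groups, and a carbonyl group spans that ring as a one-carbon bridge. The carbonyl carbon C6, double-bonded to O4, is joined to the bridgehead carbons C2 and C8. C1 and C9 are the two ends of the ring double bond; C1 bears a methyl group and is bonded to C8, and C9 is bonded to C2.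

In both reactions C2-C6 and C8-C6 break, and C6 leaves with O4 as carbon monoxide, drawn with a triple bond. In the ring, C2-C9 and C1-C8 each rise to a double bond, and C9-C1 drops to a single bond.

The varied group therefore sits on an atom that keeps all its neighbours: C9 is next to C2, which loses its bond to C6, and it lies on two bonds that change order. In the 3-fluorophenyl member the fluorine itself stands on the phenyl ring, further off from the reacting atoms.

The products are carbon monoxide and a cyclohexadiene that carries the methyl group on C1 and the varied group on C9.

A gap is called only where it is larger than 1.0 kcal/mol; the kind of energy and the medium stay the same throughout: electronic energy, in the gas phase; both levels are asked on one set of geometries, optimised at B3LYP-D3(BJ)/def2-SVP; the two barriers have one kind of zero: the reactant at its lowest located minimum.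

At B3LYP-D3(BJ)/def2-SVP one finds a barrier of 34.0 kcal/mol for the fluoro member and of 36.5 kcal/mol for the 3-fluorophenyl member: the two lie 2.5 kcal/mol apart, and the fluoro member has the lower barrier.

At B3LYP-D3(BJ)/def2-TZVP the barrier is 30.9 kcal/mol for the fluoro member and 33.5 kcal/mol for the 3-fluorophenyl member: the two lie 2.6 kcal/mol apart, and the fluoro member has the lower barrier.

From B3LYP-D3(BJ)/def2-SVP to B3LYP-D3(BJ)/def2-TZVP the fluoro member's barrier moves by -3.1 kcal/mol and the 3-fluorophenyl member's by -3.0 kcal/mol; the gap, the 3-fluorophenyl member's barrier less the fluoro member's, goes from +2.5 kcal/mol to +2.6 kcal/mol: a move of 0.1 kcal/mol.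

Across 320 counted pairs of 264 reactions in this class, the sizes of the moves have these medians: 3.4 kcal/mol for a barrier, 0.2 kcal/mol for a gap; for eight of ten gaps the move is 0.5 kcal/mol or less; the order that is called at B3LYP-D3(BJ)/def2-SVP, in 131 pairs, stands at B3LYP-D3(BJ)/def2-TZVP in 107, is turned round in none and is too close to call in 24; this pair is one of those counted.

With a further pair of the class in view, the gap at B3LYP-D3(BJ)/def2-TZVP is estimated as the gap at B3LYP-D3(BJ)/def2-SVP, plus or minus 0.5 kcal/mol in eight cases of ten; the barriers themselves move at least twice as far: 3.4 kcal/mol in the median against 0.2 kcal/mol; the 0.5 kcal/mol comes from the spread of the gaps' moves and holds nothing of the error of either level.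

For this pair the gap's move is 0.1 kcal/mol: within the 0.5 kcal/mol of eight in ten; the order of the two holds, with the fluoro member the lower at B3LYP-D3(BJ)/def2-SVP as at B3LYP-D3(BJ)/def2-TZVP.

How often such an estimate holds was counted on some computed cases of the class; for further cases it may hold less often.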